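Two bonds have to be made in `c1csc([C:2]#[N+:8][O-:6])c1.C/[CH:3]=[CH:5]/Br>>C[C@H:3]1[O:6][N:8]=[C:2](c2cccs2)[C@@H:5]1Br`: C2-C5 and O6-C3. No drawn bond is broken outright. C5-C3 drops to a single bond, while C2-N8, drawn triple on the left of the arrow, is drawn double on the right. O6, N8, C2, C5 and C3 end up in a five-membered ring; C2 keeps the thiophene ring, C3 the methyl group and C5 the bromine atom. The step drawn here, read from left to right, is a 1,3-dipolar cycloaddition of a nitrile oxide to an alkene.

How high is the saddle point between these two ends? And what does that height mean: which kind of energy is counted, and from which zero? What follows is electronic energy at ωB97M-V/def2-TZVP on geometries from B3LYP-D3(BJ)/def2-SVP in the gas phase, with each barrier counted from the separated molecules, wherever nothing else is named. The calculation finds a 13.7 kcal/mol barrier above the separated molecules, in electronic energy at ωB97M-V/def2-TZVP//B3LYP-D3(BJ)/def2-SVP in the gas phase.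

Does the count shift when the motion of the nuclei enters? With zero-point energy, the step has a 14.3 kcal/mol barrier above the separated molecules, in electronic energy with zero-point energy at ωB97M-V/def2-TZVP//B3LYP-D3(BJ)/def2-SVP in the gas phase. At B3LYP-D3(BJ)/def2-SVP in the gas phase, electronic energy with zero-point energy in place of electronic energy moves the barrier, counted from the separated molecules, by 0.6 kcal/mol: the two values count as about the same. Enthalpy comes next, with a 13.9 kcal/mol barrier above the separated molecules, in enthalpy at ωB97M-V/def2-TZVP//B3LYP-D3(BJ)/def2-SVP in the gas phase. At B3LYP-D3(BJ)/def2-SVP in the gas phase, enthalpy in place of electronic energy moves the barrier, counted from the separated molecules, by 0.2 kcal/mol: the two values count as about the same. The harmonic free energy places the saddle point behind a 26.7 kcal/mol barrier above the separated molecules, in free energy (harmonic, 1 atm) at ωB97M-V/def2-TZVP//B3LYP-D3(BJ)/def2-SVP in the gas phase. At B3LYP-D3(BJ)/def2-SVP in the gas phase, free energy (harmonic, 1 atm) in place of electronic energy raises the barrier, counted from the separated molecules, by 13.0 kcal/mol. Treating the low modes after Grimme gives a 27.7 kcal/mol barrier above the separated molecules, in free energy (low modes after Grimme, 1 atm) at ωB97M-V/def2-TZVP//B3LYP-D3(BJ)/def2-SVP in the gas phase. A standard state names the reference concentration at which each dissolved species is counted in a free energy. On that footing the harmonic count comes to a 24.8 kcal/mol barrier above the separated molecules, in free energy (harmonic, 1 M) at ωB97M-V/def2-TZVP//B3LYP-D3(BJ)/def2-SVP in the gas phase. The count with treated low modes comes to a 25.8 kcal/mol barrier above the separated molecules, in free energy (low modes after Grimme, 1 M) at ωB97M-V/def2-TZVP//B3LYP-D3(BJ)/def2-SVP in the gas phase.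

All of these counts begin at the separated molecules. Where else can a count begin? The two partners also form a complex, the minimum at the reactant end of the path. From that complex the step has an 18.9 kcal/mol barrier above the complex of the two partners, in electronic energy at ωB97M-V/def2-TZVP//B3LYP-D3(BJ)/def2-SVP in the gas phase. The same zero, with low modes after Grimme, gives a 20.3 kcal/mol barrier above the complex of the two partners, in free energy (low modes after Grimme, 1 atm) at ωB97M-V/def2-TZVP//B3LYP-D3(BJ)/def2-SVP in the gas phase. How far apart do the two zeros lie? Counted from the complex of the two partners the barrier in electronic energy at B3LYP-D3(BJ)/def2-SVP in the gas phase is 7.3 kcal/mol higher than counted from the separated molecules. The depth of the complex is no sharp number here: in a double-zeta basis close partners borrow each other's basis functions, and that lowers both the complex and the transition state by a few kcal/mol against the separated molecules.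

Where does the step lead? The path shows a -38.2 kcal/mol reaction energy between the minima at the two ends of the path, in electronic energy at B3LYP-D3(BJ)/def2-SVP in the gas phase. The path closes with a -46.9 kcal/mol reaction energy between the minima at the two ends of the path, in electronic energy at ωB97M-V/def2-TZVP//B3LYP-D3(BJ)/def2-SVP in the gas phase.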